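The forecaster could see the drawn structures and the bonds marked as changing, and it could see no number from the calculation. What lay in front of it was this: `[Cl:6][c:5]1nc(ncc1)C(c1ccc(C#N)cc1)=O.[c:1]1(ccc(F)cc1)[O-:9]>>c1c(ccc(c1)C#N)C(=O)c1n[c:5](ccn1)[O:9][c:1]1ccc(F)cc1.[Cl-:6]`. The change drawn is an attack by an anion at a halogen-bearing aromatic carbon. The substrate is built on a six-membered ring holding two nitrogens, and a ketone carbonyl links that ring to a benzene ring that carries a cyano group. Chlorine sits on C5. The 4-fluorophenoxide carries its negative charge on O9, and C1 is the ring carbon bearing that oxygen. Two drawn changes make up the step: C5-O9 forms and C5-Cl6 breaks. On the product side O9 is bonded to both C5 and C1, and chloride is the second product.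

The forecaster reasoned that negative charge in the ring could rest on both ring nitrogens. It argued that the aroyl group with its cyano group would pull further density from the ring. The forecaster judged that a bare anion would meet little intrinsic resistance. It reasoned that the two partners would have to give up some of their binding to each other to reach an ordered transition state. The forecaster concluded with one figure for the climb from those two pulls. For the geometry, it expected the new carbon-oxygen bond at the saddle point to be clearly longer than in the product. The forecaster reasoned that chloride loss would begin as the oxygen arrived, and that C5-Cl6 should be moderately stretched.

Now to the energies, which a chemist planning this step wants to see ahead of any geometry. Gas-phase free energy (Grimme's treatment of low modes, 1 atm and 298 K) is meant, counted from the complex of the two partners, if nothing else is said. OrbMol v2 (a neural network potential) supplied both energies and geometries. For this step the calculation gives a barrier of 9.9 kcal/mol. The blind forecast of 9.0 kcal/mol for the barrier was 0.9 kcal/mol too low. The other energy of interest is a reaction energy that comes to -27.2 kcal/mol from the first minimum to the last, with the products still together as one complex. The path was followed from a single starting conformer.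

Then the bonds. Wiberg bond orders and charges were taken from GFN2-xTB. On the oxygen side, the optimised structure shows C5-O9 with a bond order of 0.36 at the transition state, beside C1-O9 with a bond order of 1.23. For the lengths of the new bond, the calculation gives a C5-O9 separation of 1.35 Å at the end of the path, and C5-O9 measuring 1.92 Å at the saddle. The forecast of 1.88 Å for C5-O9 came out 0.04 Å too short. Turning to chlorine, the computed structure shows C5-Cl6 with a bond order of 0.91. The lengths of that bond are C5-Cl6 measuring 1.74 Å at the path's start and C5-Cl6 measuring 1.77 Å in the transition structure. The guess of 1.95 Å for C5-Cl6 was 0.18 Å too long. The potential mimics ωB97M-V with def2-TZVPD. The energy of the saddle point was lowered by three tenths of a kcal/mol, a shift fitted to DFT on similar steps.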